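What changes in each of the two reactions drawn below, bond by bond, and what does the calculation give for each of them from start to end?

`CO[C:10](=O)/[N:5]=[N:4]\C(C)[CH3:13]` is the starting structure of the first reaction, and `C/[CH:9]=[C:1](/O)N[O:3][CH:2]=O` is that of the second reaction. The first structure is an open chain of nine heavy atoms: five carbons, two nitrogens and two oxygens. A methoxycarbonyl group, with C10 as its carbonyl carbon, sits on N5; a double bond joins N5 to N4; and N4 carries an isopropyl group. The carbon of that group bonded directly to N4 bears no label and holds one hydrogen and two methyl groups. One of these methyl groups is the labelled one: its carbon is C13, and H13 is one of its three hydrogens. The second structure is an open chain too, of eight heavy atoms: four carbons, one nitrogen and three oxygens. Its double bond joins C9, which bears a methyl group and a hydrogen, to C1, which bears a hydroxyl group and the nitrogen. That nitrogen holds one hydrogen and is bonded on to O3, and O3 is capped by a formyl group whose carbon is C2. Read along the chain, the named atoms run from C9 through C1 and O3 to C2, with the nitrogen between C1 and O3. Counted off the drawings, the first structure holds ten bonds to hydrogen: three in the methoxy group, six in the two methyl groups and one on the unlabelled carbon. The second holds seven: three in its methyl group and one each on C9, the hydroxyl oxygen, the nitrogen and C2.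

The first reaction ends at `CO/[C:10]([O-])=[N:5]/[N@H+:4]1[C@H](C)[CH2:13]1`. On the isopropyl side, C13-H13 breaks and H13 ends on nitrogen, where N4-H13 forms. C13-N4 forms in the same step and closes a ring of three atoms: N4, C13 and the unlabelled carbon, which keeps its hydrogen and its remaining methyl group. C13 stays in that ring as a methylene. Along the chain, N5-N4 drops to a single bond, C10-N5 rises to a double bond and the carbon-oxygen double bond at C10 drops to a single bond. The methoxy group stays on C10, and the carbonyl oxygen on C10 ends with a negative formal charge, while N4 ends with a positive one. Three of the five named atoms, N4, C13 and H13, form a ring at the transition state, and a bond that changes lies outside it.

The second reaction ends at `C[C@H:9]([CH:2]=O)[C@@:1]1(O)N[O:3]1`. Here C2-O3 breaks, and the formyl group ends on C9, where C2-C9 forms. C1-O3 forms as well and closes a ring of three atoms: C1, the nitrogen and O3. C1-C9 drops to a single bond. C1 now carries the hydroxyl group, the nitrogen, O3 and C9, while C9 carries the methyl group, its hydrogen, the formyl group and C1. The formyl group keeps its hydrogen and its carbon-oxygen double bond, and no atom of this product bears a formal charge. The reacting atoms C1, C9, C2 and O3 form a ring of four atoms at the transition state.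

Read side by side, the two drawings have a plan in common. Each takes one open-chain molecule to one molecule with a new ring of three atoms, and in each two bonds form and one breaks. Each also ends with as many bonds to hydrogen as it started with: the first reaction loses one on carbon and gains one on nitrogen, and the second leaves all of them in place. What travels differs, a hydrogen in the first reaction and a formyl group in the second reaction. The new rings differ too: one nitrogen and two carbons in the first product, one nitrogen, one oxygen and one carbon in the second. The first reaction has three bonds that change order, the second reaction has one, and the first product alone carries formal charges.

Put in terms of the atoms that change, in the first reaction a hydrogen is among the atoms whose bonds form or break, in the second reaction none is; both start from one molecule and end as one; the two are paired because their electronic barriers lie within 5.0 kcal/mol, their heavy atoms within three, they share no molecule and are not of one class. Each barrier is counted from the minimum at the reactant end of the path; all stand at ωB97M-V/def2-TZVP on geometries from B3LYP-D3(BJ)/def2-SVP in the gas phase. Temperature 298.15 K; zero-point and thermal terms from a frequency calculation at B3LYP-D3(BJ)/def2-SVP. From electronic energy to free energy, the first reaction's barrier in kcal/mol reads 58.6 (electronic energy), 55.5 (zero-point energy added), 55.1 (enthalpy), 56.1 (free energy, harmonic, 1 atm), 55.9 (free energy, low modes after Grimme, 1 M). From electronic energy to free energy, the second reaction's barrier in kcal/mol reads 56.8 (electronic energy), 55.8 (zero-point energy added), 55.2 (enthalpy), 56.8 (free energy, harmonic, 1 atm), 56.5 (free energy, low modes after Grimme, 1 M).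

The methoxy group in the first drawing and the hydroxyl group in the second drawing stay outside the changing bonds from start to end. A move of the standard state from 1 atm to 1 M changes neither free-energy barrier: one species goes in and one saddle point comes out in each reaction. Apart from the standard state, the last step moves the first reaction's barrier by -0.2 and the second's by -0.3 kcal/mol: the low modes' treatment after Grimme.

The first reaction's barrier is the higher by 1.8 kcal/mol in electronic energy; in free energy (low modes after Grimme, 1 M) no more than 1.0 kcal/mol lies between the two. Zero-point energy changes the first reaction's barrier less the second's by -2.1, the step to enthalpy by +0.2, the step to free energy by -0.6 and the last step by +0.1 kcal/mol: -2.4 kcal/mol in all, from +1.8 kcal/mol in electronic energy to -0.6 kcal/mol in free energy (low modes after Grimme, 1 M); a plus raises the first reaction's barrier against the second's. The largest of the four parts is that of zero-point energy; that step leads in 74 of every 100 pairs of this kind (a hydrogen at the changing bonds in one reaction alone; both from one molecule to one) drawn as this one is, computed alike, in which one step leads at all. With zero-point energy the first reaction's barrier changes by -3.1 and the second reaction's by -1.0 kcal/mol: the lower step, by 2.1 kcal/mol, is the first reaction's.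

C13-H13 sits in one of the two methyl groups of the isopropyl group that N4 carries. In the calculation, above 2,500 cm-1 the first reaction has ten modes in the reactant and nine at the saddle point, the second seven and seven; in both the first count equals the number of bonds to hydrogen atoms; the first reaction has one such mode fewer at its saddle point and one bond to hydrogen that breaks, C13-H13; the second reaction has none fewer and none that breaks. With the drawn bonds to hydrogen on one side and everything else on the other, the modes above 2,500 cm-1 move the first reaction's barrier by -4.0 and the second's by -0.3 kcal/mol: the first reaction's part is the lower by 3.7 kcal/mol; all other modes together move the first's by +0.9 and the second's by -0.7 kcal/mol. For the hydrogen-shifting first reaction and the formyl-shifting second reaction, the zero-point step is the lower where a hydrogen is among the atoms whose bonds form or break, as in 79 of 100 pairs of this kind; here every pair of the kind is counted, whichever step leads, and only the two zero-point steps are compared. Stretches of bonds to hydrogen make up the modes above 2,500 cm-1; the first reaction's saddle point has one such stretch fewer than the reactant, that of the bond to hydrogen that breaks, and that stretch's zero-point energy comes off the barrier; all other modes together take back 1.6 kcal/mol of the 3.7 kcal/mol that the modes above 2,500 cm-1 put between the two zero-point steps.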